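The question is how high the barrier of the step `COc1cccc([C:7](=O)[O:6]/[CH:9]=[CH:1]\[C:2](C)=[O:4])c1>>COc1cccc([C:7](=O)[O:4]/[C:2](C)=[CH:1]\[CH:9]=[O:6])c1` is and what the word barrier stands for here.

As drawn, C7 carries a carbonyl group and an aryl ring with a methoxy group, and it is bonded to O6. O6 stands on the alkene end C9, C9 is double-bonded to C1, and C1 is joined to C2, which bears a methyl group and the ketone oxygen O4. In the product C7 is bonded to O4, C2 keeps its methyl group, and C9 ends as an aldehyde carbon. O4-C7 forms and O6-C7 breaks. C2-C1 rises to a double bond and C9-O6 rises to a double bond, while O4-C2 drops to a single bond and C1-C9 drops to a single bond.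

The step drawn here, read from left to right, is a 1,5-shift of an acyl group between the two oxygens of an enol ester of a 1,3-dicarbonyl compound.

From the structures one would expect C7 to be partly bonded to both oxygens at the saddle point. The forecaster reasoned that the carbonyl oxygen on C7 could accept charge and that the methoxy-bearing aryl ring should stabilise a partial positive charge on C7. It thought that O4 should be nucleophilic through conjugation with C1 and C9. The forecaster concluded that the barrier should lie below that of a simple ester cleavage. The forecaster reasoned that the product should gain a more substituted alkene, with the ester on the methyl-bearing C2. It reasoned that the new aldehyde group should be less stabilised than the ketone group it replaces. The forecaster judged that the loss of the ketone should outweigh the alkene gain and leave the step uphill.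

For the numbers, unless something else is named, an energy here is an electronic energy at ωB97M-V/def2-TZVP on geometries from B3LYP-D3(BJ)/def2-SVP in the gas phase, and a barrier is counted from the reactant at its lowest located minimum. The calculation arrives at a barrier in electronic energy above the reactant at its lowest located minimum at ωB97M-V/def2-TZVP//B3LYP-D3(BJ)/def2-SVP in the gas phase that comes to 21.7 kcal/mol. Concerning the height of this saddle point, the blind forecast of 26.0 kcal/mol for the barrier in electronic energy above the reactant at its lowest located minimum at ωB97M-V/def2-TZVP//B3LYP-D3(BJ)/def2-SVP in the gas phase lies 4.3 kcal/mol over the calculated value.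

Zero-point energy is the vibrational energy that a molecule keeps even at absolute zero. With that term the step has a barrier in electronic energy with zero-point energy above the reactant at its lowest located minimum at ωB97M-V/def2-TZVP//B3LYP-D3(BJ)/def2-SVP in the gas phase that comes to 20.6 kcal/mol. Enthalpy comes next, with a barrier in enthalpy above the reactant at its lowest located minimum at ωB97M-V/def2-TZVP//B3LYP-D3(BJ)/def2-SVP in the gas phase that comes to 20.2 kcal/mol. The harmonic treatment of free energy yields a barrier in free energy (harmonic, 1 atm) above the reactant at its lowest located minimum at ωB97M-V/def2-TZVP//B3LYP-D3(BJ)/def2-SVP in the gas phase that comes to 21.5 kcal/mol. Treating the low modes after Grimme leads to a barrier in free energy (low modes after Grimme, 1 atm) above the reactant at its lowest located minimum at ωB97M-V/def2-TZVP//B3LYP-D3(BJ)/def2-SVP in the gas phase that comes to 21.3 kcal/mol. The other standard state brings a barrier in free energy (harmonic, 1 M) above the reactant at its lowest located minimum at ωB97M-V/def2-TZVP//B3LYP-D3(BJ)/def2-SVP in the gas phase that comes to 21.5 kcal/mol and a barrier in free energy (low modes after Grimme, 1 M) above the reactant at its lowest located minimum at ωB97M-V/def2-TZVP//B3LYP-D3(BJ)/def2-SVP in the gas phase that comes to 21.3 kcal/mol.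

The level of theory is the next thing to vary. With the saddle point and the minima on both sides kept as optimised at B3LYP-D3(BJ)/def2-SVP, the barrier in electronic energy above the reactant at its lowest located minimum in the gas phase comes to 20.8 kcal/mol at B3LYP-D3(BJ)/def2-SVP, 20.4 kcal/mol at B3LYP-D3(BJ)/def2-TZVP, 22.7 kcal/mol at ωB97X-D/6-311+G(d,p), 23.3 kcal/mol at ωB97X-D/def2-SVP and 21.7 kcal/mol at ωB97M-V/def2-TZVP. Taking the basis set of the same functional first, set against B3LYP-D3(BJ)/def2-SVP, B3LYP-D3(BJ)/def2-TZVP//B3LYP-D3(BJ)/def2-SVP moves the barrier, counted from the reactant at its lowest located minimum, by 0.4 kcal/mol, which counts as about the same, both in electronic energy in the gas phase. Next, set against B3LYP-D3(BJ)/def2-SVP, ωB97X-D/6-311+G(d,p)//B3LYP-D3(BJ)/def2-SVP raises the barrier, counted from the reactant at its lowest located minimum, by 1.9 kcal/mol, both in electronic energy in the gas phase. Finally, set against B3LYP-D3(BJ)/def2-SVP, ωB97X-D/def2-SVP//B3LYP-D3(BJ)/def2-SVP raises the barrier, counted from the reactant at its lowest located minimum, by 2.5 kcal/mol, both in electronic energy in the gas phase.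

Continuum solvent models come last. The first of them is this case: going from the gas phase to a conductor-like polarizable continuum model of toluene at B3LYP-D3(BJ)/def2-SVP, in electronic energy, moves the barrier, counted from the reactant at its lowest located minimum, by 0.6 kcal/mol, which counts as about the same. Beside it, going from the gas phase to a conductor-like polarizable continuum model of acetonitrile at B3LYP-D3(BJ)/def2-SVP, in electronic energy, lowers the barrier, counted from the reactant at its lowest located minimum, by 1.3 kcal/mol. In the third case, going from the gas phase to the SMD (solvation model based on density) continuum model of acetonitrile at B3LYP-D3(BJ)/def2-SVP, in electronic energy, lowers the barrier, counted from the reactant at its lowest located minimum, by 2.1 kcal/mol.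

The path ends with a reaction energy in electronic energy between the minima at the two ends of the path at ωB97M-V/def2-TZVP//B3LYP-D3(BJ)/def2-SVP in the gas phase that comes to 0.4 kcal/mol. The same minima also show a reaction energy in electronic energy between the minima at the two ends of the path at B3LYP-D3(BJ)/def2-SVP in the gas phase that comes to -0.3 kcal/mol. The two sides as separate molecules have a reaction energy in electronic energy between the separate, relaxed molecules of the two sides at ωB97M-V/def2-TZVP//B3LYP-D3(BJ)/def2-SVP in the gas phase that comes to 3.8 kcal/mol. The blind forecast of 1.5 kcal/mol for the reaction energy in electronic energy between the separate, relaxed molecules of the two sides at ωB97M-V/def2-TZVP//B3LYP-D3(BJ)/def2-SVP in the gas phase lies 2.3 kcal/mol under the calculated value.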